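`O=[c:3]1[o:6][n:9][c:2](-[c:4]2ccc(-c3c(F)c(F)c(F)c(F)c3F)cc2)[o:7]1`

On the left of this drawing you see a five-membered ring with a carbonyl group at C3 and an aryl group on C2: `O=[c:3]1[o:6][n:9][c:2](-[c:4]2ccc(-c3c(F)c(F)c(F)c(F)c3F)cc2)[o:7]1>>O=[C:3]=[O:6].Fc1c(F)c(F)c(-c2cc[c:4]([N:9]=[C:2]=[O:7])cc2)c(F)c1F`. C3 sits between O6 and O7. O6 is bonded to N9, and N9 is bonded to C2, which also holds O7. The aryl group is attached through C4, and its benzene ring carries a pentafluorophenyl group para to C4.

As drawn, from left to right, this step is a loss of carbon dioxide from a dioxazolone to an isocyanate (the Lossen type).

What has to change? Compare the two sides of the drawing and you can count it yourself: C3-O7 breaks, N9-O6 breaks and C4-C2 breaks, while C4-N9 forms. So three bonds break and one forms. C3 leaves with O6 as carbon dioxide, and the aryl group ends up on N9.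

What would you expect from these structures alone? The forecaster reasoned that N9-O6 was the weakest link in the ring. It expected that bond to stretch first. C3-O7 should then lengthen once N9-O6 was largely broken, and the aryl group should begin to slide from C2 toward N9. The forecaster concluded that the path would run in two stages over one transition state. That transition state should lie roughly midway. The forecaster judged that a ring fragmentation with an aryl shift would need heating, and it guessed at a barrier to match.

Now let us walk the path in the calculation. Unless something else is named, an energy here is an electronic energy at B3LYP-D3(BJ)/def2-SVP in the gas phase, and a barrier is counted from the minimum at the reactant end of the path. By bond order is meant the Wiberg bond order in the IAO basis.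

Keep your eye on N9-O6 and C3-O7: at 25% of the stretch of the path in which the bonds change the electronic energy at B3LYP-D3(BJ)/def2-SVP in the gas phase is 38.0 kcal/mol above the minimum at the reactant end of the path, with C4-N9 at 2.26 Å (bond order 0.06), C4-C2 at 1.51 Å (0.92), N9-O6 at 1.75 Å (0.61), C3-O7 at 1.95 Å (0.38).

How high is the barrier? The calculation gives a barrier in electronic energy above the minimum at the reactant end of the path at B3LYP-D3(BJ)/def2-SVP in the gas phase that comes to 42.4 kcal/mol. Beside it stands a barrier in electronic energy above the minimum at the reactant end of the path at ωB97M-V/def2-TZVP//B3LYP-D3(BJ)/def2-SVP in the gas phase that comes to 45.1 kcal/mol. The blind forecast of 32.0 kcal/mol for the barrier in electronic energy above the minimum at the reactant end of the path at B3LYP-D3(BJ)/def2-SVP in the gas phase came out 10.4 kcal/mol too low.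

Where does the transition state lie? The transition state lies at 36% of the stretch of the path in which the bonds change. As for its position, the blind forecast that the transition state would be central holds: judged by how far the bond changes have come, the transition state is central.

Do the bonds change together or one after the other? Along the path C4-N9 lags behind C3-O7, and along the path N9-O6 changes before C4-C2. Turning to the two ring bonds, the blind forecast that N9-O6 would change before C3-O7 along the path has the numbers leaning against it: early in the path they put C3-O7 ahead, though not by enough on every measure for a firm call. The forecast that the path would run in two stages does not hold: the path runs in one stage.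

Now look at C4-N9 and C4-C2, the two bonds at the migrating aryl group: at 76% of the stretch of the path in which the bonds change the electronic energy at B3LYP-D3(BJ)/def2-SVP in the gas phase is 5.2 kcal/mol above the minimum at the reactant end of the path, with C4-N9 at 1.58 Å (bond order 0.77), C4-C2 at 1.79 Å (0.28), N9-O6 at 2.54 Å (0.00), C3-O7 at 2.49 Å (0.02). At 76% of that stretch the path is not yet at its end: the energy there lies 51.7 kcal/mol above the minimum at the product end of the path. The whole step comes to a -46.5 kcal/mol reaction energy in electronic energy between the minima at the two ends of the path at B3LYP-D3(BJ)/def2-SVP in the gas phase.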